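`CCC(=O)[C:9]1=[CH:7][C@@H:1](C)[N:5]=[N:6][CH2:8]1`

The ring of the reactant has six atoms, two of them nitrogen, and N5 and N6 are joined by a double bond. Each nitrogen has a ring carbon beside it. C1, bonded to N5, carries a methyl group and a hydrogen and is a stereocentre. C8, bonded to N6, is a methylene carbon. C8 is attached to C9, which bears the propanoyl group, a ketone with an ethyl chain, and C9 has a double bond to C7, which is bonded to C1.

The step as drawn is `CCC(=O)[C:9]1=[CH:7][C@@H:1](C)[N:5]=[N:6][CH2:8]1>>CCC(=O)[C:9](/[CH:7]=[CH:1]/C)=[CH2:8].[N:5]#[N:6]`.

The step drawn here, read from left to right, is a retro-Diels-Alder loss of dinitrogen from a 3,6-dihydropyridazine to a diene.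

Read across the arrow, two bonds break, C1-N5 and C8-N6, and N6-N5 becomes the triple bond of dinitrogen. C1-C7 rises to a double bond, C9-C8 rises to a double bond, and C7-C9 drops to a single bond. How high is the saddle point between these structures? And what becomes of that figure when the kind of energy, the level or the medium is changed?

Barriers are counted from the reactant at its lowest located minimum; unless something else is named they are given in electronic energy, in the gas phase, at ωB97M-V/def2-TZVP//B3LYP-D3(BJ)/def2-SVP. On that footing the step has a barrier of 11.4 kcal/mol in electronic energy above the reactant at its lowest located minimum at ωB97M-V/def2-TZVP//B3LYP-D3(BJ)/def2-SVP in the gas phase.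

Zero-point energy comes in next. With it, the step shows a barrier of 9.4 kcal/mol in electronic energy with zero-point energy above the reactant at its lowest located minimum at ωB97M-V/def2-TZVP//B3LYP-D3(BJ)/def2-SVP in the gas phase. Enthalpy is the next kind. The same saddle point has a barrier of 9.7 kcal/mol in enthalpy above the reactant at its lowest located minimum at ωB97M-V/def2-TZVP//B3LYP-D3(BJ)/def2-SVP in the gas phase. Free energy follows, taken with all modes harmonic. Here the calculation arrives at a barrier of 9.4 kcal/mol in free energy (harmonic, 1 atm) above the reactant at its lowest located minimum at ωB97M-V/def2-TZVP//B3LYP-D3(BJ)/def2-SVP in the gas phase. A separate treatment of the low modes is the next variation. That treatment leaves a barrier of 9.2 kcal/mol in free energy (low modes after Grimme, 1 atm) above the reactant at its lowest located minimum at ωB97M-V/def2-TZVP//B3LYP-D3(BJ)/def2-SVP in the gas phase.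

For a dissolved species, the standard state of a free energy is a reference condition: the solute at a fixed molar concentration, in place of a fixed gas pressure. Moved to that state, the harmonic treatment gives a barrier of 9.4 kcal/mol in free energy (harmonic, 1 M) above the reactant at its lowest located minimum at ωB97M-V/def2-TZVP//B3LYP-D3(BJ)/def2-SVP in the gas phase, and the low-mode treatment gives a barrier of 9.2 kcal/mol in free energy (low modes after Grimme, 1 M) above the reactant at its lowest located minimum at ωB97M-V/def2-TZVP//B3LYP-D3(BJ)/def2-SVP in the gas phase.

What do other levels give on the same geometries? With the saddle point and the minima on both sides kept as optimised at B3LYP-D3(BJ)/def2-SVP, the barrier in electronic energy above the reactant at its lowest located minimum in the gas phase comes to 7.9 kcal/mol at B3LYP-D3(BJ)/def2-SVP, 10.1 kcal/mol at M06-2X/def2-TZVP, 11.2 kcal/mol at PBE0-D3(BJ)/def2-SVP, 12.1 kcal/mol at ωB97X-D/6-311+G(d,p) and 11.4 kcal/mol at ωB97M-V/def2-TZVP. Each of these has its shift. Going from B3LYP-D3(BJ)/def2-SVP to M06-2X/def2-TZVP//B3LYP-D3(BJ)/def2-SVP, in electronic energy in the gas phase, raises the barrier, counted from the reactant at its lowest located minimum, by 2.2 kcal/mol, and going from B3LYP-D3(BJ)/def2-SVP to PBE0-D3(BJ)/def2-SVP//B3LYP-D3(BJ)/def2-SVP, in electronic energy in the gas phase, raises the barrier, counted from the reactant at its lowest located minimum, by 3.4 kcal/mol. Likewise, going from B3LYP-D3(BJ)/def2-SVP to ωB97X-D/6-311+G(d,p)//B3LYP-D3(BJ)/def2-SVP, in electronic energy in the gas phase, raises the barrier, counted from the reactant at its lowest located minimum, by 4.2 kcal/mol.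

Two continuum descriptions of each of two solvents are the last variation. Going from the gas phase to a conductor-like polarizable continuum model of acetonitrile at B3LYP-D3(BJ)/def2-SVP, in electronic energy, raises the barrier, counted from the reactant at its lowest located minimum, by 1.7 kcal/mol, and going from the gas phase to the SMD (solvation model based on density) continuum model of acetonitrile at B3LYP-D3(BJ)/def2-SVP, in electronic energy, raises the barrier, counted from the reactant at its lowest located minimum, by 2.2 kcal/mol. In the other solvent, going from the gas phase to a conductor-like polarizable continuum model of toluene at B3LYP-D3(BJ)/def2-SVP, in electronic energy, moves the barrier, counted from the reactant at its lowest located minimum, by 0.9 kcal/mol, which counts as about the same, and going from the gas phase to the SMD (solvation model based on density) continuum model of toluene at B3LYP-D3(BJ)/def2-SVP, in electronic energy, raises the barrier, counted from the reactant at its lowest located minimum, by 1.2 kcal/mol.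

The step ends at the diene `C=C(/C=C/C)C(=O)CC` and dinitrogen `N#N`. The calculation places a reaction energy of -31.9 kcal/mol in electronic energy between the minima at the two ends of the path at B3LYP-D3(BJ)/def2-SVP in the gas phase next to a reaction energy of -36.2 kcal/mol in electronic energy between the minima at the two ends of the path at ωB97M-V/def2-TZVP//B3LYP-D3(BJ)/def2-SVP in the gas phase.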